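Take what hangs on the reacting carbons in `C/[CH:7]=[C:8](\O)[C:4](C)(C)[CH:5]=O`. C8 carries the hydroxyl group and is double-bonded to C7, and C7 bears one methyl group and a hydrogen. On the other side of C8 sits C4, a carbon with four carbon neighbours: C8, two methyl groups and the formyl carbon C5. As a bench chemist I see an enol with an aldehyde carbon attached to the neighbouring quaternary centre.

Two channels are told here for this one molecule. In both, the C4-C5 bond breaks and the C8-C7 bond drops to a single bond. They differ in what C5 bonds to, and in whether a ring appears in the product.

Channel 1 is drawn as `C/[CH:7]=[C:8](\O)[C:4](C)(C)[CH:5]=O>>C[C@@H:7]([CH:5]=O)[C:8](O)=[C:4](C)C`. Here the C5-C7 bond forms and the C4-C8 bond rises to a double bond. The product is again an enol, with the hydroxyl group on C8 and the two methyl groups on C4, and C7 now carries its methyl group and the formyl group.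

Channel 2 is drawn as `C/[CH:7]=[C:8](\O)[C:4](C)(C)[CH:5]=O>>C[CH:7]1[C:8](O)([CH:5]=O)[C:4]1(C)C`. Here two bonds form, C4-C7 and C8-C5. The product holds a three-membered ring. In that product the hydroxyl group and the formyl group share C8, the two methyl groups stay on C4, and C7 keeps its methyl group. At the transition state of each channel the reacting atoms form a ring of four atoms.

The forecaster reasoned that channel 1 would shift one carbon across a frame of three atoms. It thought that the hydroxyl group on C8 would feed electron density into that frame. The forecaster argued that a more substituted double bond in the product would help this channel. The forecaster judged that channel 2 would ask much more of its transition state. The forecaster pictured the angle at C8 squeezed toward that of a three-membered ring. It expected that the formyl group would have to swing onto C8 as well. The forecaster reasoned that the product of channel 2 would gain nothing from conjugation. The forecaster expected that channel 1 would have the lower barrier. It also guessed a figure for the gap.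

Energies are given in electronic energy at B3LYP-D3/TZVP in the gas phase, unless something else is named, and a barrier is counted from the reactant as the data set optimised it on its own. The energies are the RGD1 data set's own, at B3LYP-D3/TZVP; the set assigned each saddle point to its reaction with a trained classifier and reports no path followed from any of them at a DFT level; bond orders and charges are ours, at B3LYP-D3(BJ)/def2-SVP on the data set's geometries. The blind forecast that channel 1 would have the lower barrier holds: the barrier in electronic energy at B3LYP-D3/TZVP in the gas phase (above the reactant as the data set optimised it on its own) on channel 1, 51.8 kcal/mol, is lower than that on channel 2, 73.2 kcal/mol. On the size of the gap, the blind forecast of 10.0 kcal/mol for the gap by which channel 1 would lie below the other, both barriers taken in electronic energy at B3LYP-D3/TZVP in the gas phase (above the reactant as the data set optimised it on its own), came out 11.4 kcal/mol too small.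

Channel 1 has the lower barrier of the two channels told here, and the barrier in electronic energy at B3LYP-D3/TZVP in the gas phase (above the reactant as the data set optimised it on its own) of channel 2 lies 21.4 kcal/mol above that of channel 1. Turning to the two product sides, the reaction energy in electronic energy at B3LYP-D3/TZVP in the gas phase (between the molecules of the two sides, each as the data set optimised it on its own) on channel 1, 0.1 kcal/mol, is lower than that on channel 2, 8.0 kcal/mol.

What do the two saddle points look like? For the bonding there, the charges are IAO charges and the bond orders are of Wiberg's kind, in the IAO basis, at B3LYP-D3(BJ)/def2-SVP on the data set's geometries. In channel 1 the carbon to watch is C5, bonded to C4 in the reactant and to C7 in the product. C5-C7 at the transition state of channel 1, 1.91 Å, and C4-C5, 1.93 Å, are about the same.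

In channel 2, C5 is bonded to C4 in the reactant and to C8 in the product, and C4 gains C7 as a neighbour. The saddle point of this channel has C4-C7 at 2.15 Å and C8-C5 at 1.57 Å and C4-C5 at 1.60 Å at the transition state of channel 2. Of these three bonds, at the transition state of channel 2, C8-C5 is further along than C4-C7, and at the transition state of channel 2, C4-C7 is further along than C4-C5. The transition state is central in both channels.

One atom takes part in the bond changes of both channels and keeps its methyl group in both products: C7. Set side by side, the charge on C7 at the transition state of channel 2, -0.13 e, is more positive than that at the transition state of channel 1, -0.20 e. Does the barrier go along with the charge on C7 at the transition state?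

In this pair the lower barrier in electronic energy at B3LYP-D3/TZVP in the gas phase goes with the more negative charge on C7 at the transition state.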